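Let us begin with what the forecaster could see, and what not. It had the structures in front of it, it was told which bonds change, and it knew the level and the medium; every number of the calculation stayed hidden from it. For now you stand in the same place. Take the step as drawn: `CC[C:3](C)=[N+:9]=[N-:1].COC(=O)CC[C:7]#[CH:5]>>CC[C@:3]1(C)[N:9]=[N:1][CH:5]=[C:7]1CCC(=O)OC`. As drawn, from left to right, this step is a 1,3-dipolar cycloaddition of a diazo compound to an alkyne. Partner A is `CC[C:3](C)=[N+:9]=[N-:1]`, which bears N1, C3 and N9, and partner B is `[CH:5]#[C:7]CCC(=O)OC`, which bears C5 and C7.

Read the structures with me. C3 carries an ethyl and a methyl group and is bonded to N9, and N9 is bonded to the terminal N1. In partner B, C5 is the alkyne end with its hydrogen, and C7 bears the chain that ends in the ester group. Which bonds must form? C3-C7 and N1-C5 are the two new bonds, and they close a ring of five atoms: C3, N9, N1, C5 and C7. C3-N9 drops to a single bond, and the drawing turns C7-C5 from a triple into a double bond.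

What would you reason from there? The forecaster reasoned that the two alkyl groups on C3 would make it the nucleophilic end of the dipole. C3 should lead the attack, and N1 should reach C5 later. The forecaster judged the alkyne to be unactivated, and it reasoned that the ester group stood too distant to polarize the triple bond. The forecaster argued that pairing the doubly substituted C3 with the substituted C7 would push the barrier up. The forecaster concluded that these points together would fix the height of the barrier above the complex of the two partners. The forecaster reasoned that two strong new bonds would form while two pi bonds were lost, so the step should release a great deal of energy. The transition state should therefore come early, with both forming bonds still long and N1-C5 the longer of the two.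

Now to the calculation. How long are the two contacts at the saddle point? The optimised structure has C3-C7 measuring 2.30 Å at the transition state. The forecast of 2.25 Å for C3-C7 came out 0.05 Å too short, which counts as a hit. The second contact comes to N1-C5 measuring 2.30 Å, and here the forecast of 2.45 Å for N1-C5 came out 0.15 Å too long, which counts as a hit. And where do these contacts end up? In the product you find C3-C7 measuring 1.51 Å at the product end of the path and N1-C5 measuring 1.43 Å.

How far have the bonds come at the saddle point, then? For that you need bond orders. Charges are IAO charges and bond orders are Wiberg bond orders in the IAO basis, at B3LYP-D3(BJ)/def2-SVP. The bond order of C3-C7 at the transition state, 0.27, and that of N1-C5, 0.26, are about the same. In terms of progress, C3-C7 has made 27% of its change in bond order at the transition state, and N1-C5 has made 23% of its change in bond order. The two forming bonds have made 25% of their change in bond order on average, and the pair carries a synchronicity of 0.91 at the transition state. Inside the partners, the same structure has a C3-N9 bond order of 1.29 at the transition state, a C7-C5 bond order of 2.57 and an N9-N1 bond order of 2.27. Along the path the bonds change in one stage. The blind forecast that the transition state would be early holds: the saddle point is early.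

What does all of this cost? Energies come next: the level is ωB97M-V/def2-TZVP//B3LYP-D3(BJ)/def2-SVP in the gas phase, the energies are given in electronic energy and a barrier is counted from the complex of the two partners, unless something else is named. How much does the whole step release? For the whole step the calculation gives a -56.4 kcal/mol reaction energy at ωB97M-V/def2-TZVP//B3LYP-D3(BJ)/def2-SVP in the gas phase, in electronic energy, between the minima at the two ends of the path.

And the price of reaching the saddle point? Start with what each partner pays for its distortion. The electronic distortion energy of partner A at B3LYP-D3(BJ)/def2-SVP in the gas phase, 15.0 kcal/mol, is larger than that of partner B, 10.2 kcal/mol. Then comes the interaction between the two. The 15.0 kcal/mol of electronic energy to distort partner A, the 10.2 kcal/mol of electronic energy to distort partner B and the electronic interaction energy of -17.2 kcal/mol between them add up to the barrier of 8.0 kcal/mol in electronic energy above the separated molecules at B3LYP-D3(BJ)/def2-SVP in the gas phase.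

One climb remains, the one from the complex. Computed from there, the step has a barrier of 17.2 kcal/mol at ωB97M-V/def2-TZVP//B3LYP-D3(BJ)/def2-SVP in the gas phase, in electronic energy, above the complex of the two partners. The blind forecast of 18.0 kcal/mol for the barrier in electronic energy above the complex of the two partners at ωB97M-V/def2-TZVP//B3LYP-D3(BJ)/def2-SVP in the gas phase came out 0.8 kcal/mol too high, which counts as a hit.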